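The reactant `[H]/N=C(/C)[C:9]1=[C:3](N)[O:5][CH2:4]1` is a four-membered ring made of C9, C3, O5 and C4. As drawn, C9 and C3 share a double bond; C3 carries an amino group and is bonded to the ring oxygen O5; C9 carries an imine carbon that bears a methyl group and an N-H unit; C4 is a methylene group held between O5 and C9. The labelled reaction is `[H]/N=C(/C)[C:9]1=[C:3](N)[O:5][CH2:4]1>>[O:5]=[CH2:4].[H]/N=C(/C)[C:9]#[C:3]N`.

The products tell which bonds must go. C4 and O5 leave as one fragment, `[CH2:4]=[O:5]`, and C9 and C3 stay in the other, `[H]/N=C(/C)[C:9]#[C:3]N`, with the amino group and the imine group still attached where they were. Hence C4-C9 breaks and C3-O5 breaks. In the drawn structures C4-O5 rises to a double bond, and the ring double bond between C9 and C3 is drawn as a triple bond in the product. At the saddle point the reacting atoms form a ring of four atoms, the same four atoms that make up the ring of the reactant. The saddle point and the minima on both sides of it were optimised at B3LYP-D3(BJ)/def2-SVP in the gas phase; every other level discussed below is a single point on those geometries.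

Two questions are open for a case of this kind. How high is the climb from the ring to the saddle point at the level of the geometries? And how much does that number move when the same structures are evaluated at the other levels?

A convention is needed for what comes next: unless something else is named, an energy here is an electronic energy at B3LYP-D3(BJ)/def2-SVP in the gas phase, and a barrier is counted from the minimum at the reactant end of the path. For the cleavage of the ring the calculation gives a 66.1 kcal/mol barrier in electronic energy above the minimum at the reactant end of the path at B3LYP-D3(BJ)/def2-SVP in the gas phase. Leaving out the dispersion term, the calculation gives a 66.6 kcal/mol barrier in electronic energy above the minimum at the reactant end of the path at B3LYP/def2-SVP//B3LYP-D3(BJ)/def2-SVP in the gas phase. The next level in the series yields a 66.1 kcal/mol barrier in electronic energy above the minimum at the reactant end of the path at M06-2X/def2-TZVP//B3LYP-D3(BJ)/def2-SVP in the gas phase. The remaining level yields a 65.7 kcal/mol barrier in electronic energy above the minimum at the reactant end of the path at ωB97M-V/def2-TZVP//B3LYP-D3(BJ)/def2-SVP in the gas phase.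

The reaction energies are a separate matter, counted between the two end minima. At the level of the geometries the calculation gives a reaction energy in electronic energy between the minima at the two ends of the path at B3LYP-D3(BJ)/def2-SVP in the gas phase that comes to 25.6 kcal/mol. The dispersion-free variant gives a reaction energy in electronic energy between the minima at the two ends of the path at B3LYP/def2-SVP//B3LYP-D3(BJ)/def2-SVP in the gas phase that comes to 23.8 kcal/mol. The two remaining single-point levels give, in turn, a reaction energy in electronic energy between the minima at the two ends of the path at M06-2X/def2-TZVP//B3LYP-D3(BJ)/def2-SVP in the gas phase that comes to 26.4 kcal/mol and a reaction energy in electronic energy between the minima at the two ends of the path at ωB97M-V/def2-TZVP//B3LYP-D3(BJ)/def2-SVP in the gas phase that comes to 27.9 kcal/mol.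

What remains is the size of each displacement of the barrier for this one saddle point. As for the dispersion term, at B3LYP-D3(BJ)/def2-SVP, in electronic energy, the D3(BJ) dispersion term moves the barrier, counted from the minimum at the reactant end of the path, by 0.5 kcal/mol, which counts as about the same. Set against B3LYP-D3(BJ)/def2-SVP, M06-2X/def2-TZVP//B3LYP-D3(BJ)/def2-SVP moves the barrier, counted from the minimum at the reactant end of the path, by 0.0 kcal/mol, which counts as about the same, both in electronic energy in the gas phase. Set against B3LYP-D3(BJ)/def2-SVP, ωB97M-V/def2-TZVP//B3LYP-D3(BJ)/def2-SVP moves the barrier, counted from the minimum at the reactant end of the path, by 0.4 kcal/mol, which counts as about the same, both in electronic energy in the gas phase.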